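`C[c:1]1[n:11][n:9][cH:2][n:10][n:8]1.C[C:7](C)=[CH2:5]>>C[C@:1]12[N:11]=[N:9][C@H:2]([N:10]=[N:8]1)[CH2:5][C:7]2(C)C`

`C[c:1]1[n:11][n:9][cH:2][n:10][n:8]1.CC(=O)N[C:7](C)=[CH2:5]>>CC(=O)N[C@@:7]1(C)[C@:1]2(C)[N:11]=[N:9][C@@H:2]([N:10]=[N:8]2)[CH2:5]1`

Each of the two reactions drawn here, read from left to right, is a Diels-Alder reaction of an azine with an alkene or allene.

A single group separates the two structures: the group on C7 of the alkene is a methyl group in the methyl member and an acetamido group, attached through its nitrogen, in the acetamido member. C7 carries a further methyl group in both alkenes, and C5 is their unsubstituted methylene end. The azine is the same molecule in both members, a six-membered ring of four nitrogen atoms and two carbon atoms, one carbon carrying a methyl group and the other a hydrogen atom. The methyl-bearing carbon is C1 and the hydrogen-bearing carbon is C2, and they stand opposite each other in the ring. In both members two bonds form, C1-C7 and C2-C5, and no bond breaks as drawn. The C7-C5 double bond drops to a single bond; C1-N8, C1-N11, N10-C2 and N9-C2 each drop to a single bond; N8-N10 and N11-N9 each rise to a double bond. The changed group stands directly on an atom that gains a bond. Each product is a bicycle with bridgeheads C1 and C2, linked by three two-atom bridges: N8-N10, N11-N9 and C7-C5.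

Either member's barrier starts from the separated molecules; each structure is optimised at B3LYP-D3(BJ)/def2-SVP, and the harmonic frequencies are computed on it at the same level; the numbers compared are barriers at B3LYP-D3(BJ)/def2-SVP in the gas phase; gaps of 1.0 kcal/mol or less are left uncalled; to get the zero-point-corrected energy, the harmonic vibrations' zero-point energy is added to the electronic energy.

In electronic energy the calculation gives 10.6 kcal/mol for the methyl member and 8.0 kcal/mol for the acetamido member; between the two lies a gap of 2.6 kcal/mol, the acetamido member being the lower.

The methyl member comes to a barrier of 12.7 kcal/mol in the zero-point-corrected energy, the acetamido member to one of 9.9 kcal/mol: the two lie 2.8 kcal/mol apart, and the acetamido member has the lower barrier.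

With the change of the kind of energy the methyl member's barrier moves by +2.1 kcal/mol and the acetamido member's by +1.9 kcal/mol; taken as the acetamido member's barrier less the methyl member's, the gap is -2.6 kcal/mol in electronic energy and -2.8 kcal/mol in the zero-point-corrected energy, a move of 0.2 kcal/mol.

Taking the counted pairs of the class together, 406 pairs of 314 reactions, a gap moves by 0.2 kcal/mol in the median where a barrier moves by 1.7 kcal/mol (sizes alone), and by 0.4 kcal/mol or less in eight pairs of ten; where the gap is called in electronic energy, in 254 pairs, the order holds in the zero-point-corrected energy in 242, turns in none and is too close to call in 12; this pair is among those counted.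

With a further pair of the class in view, the gap in the zero-point-corrected energy is estimated as the gap in electronic energy, plus or minus 0.4 kcal/mol in eight cases of ten; against a gap's 0.2 kcal/mol, a barrier's own median move is 1.7 kcal/mol: twice as much or more; the 0.4 kcal/mol comes from the spread of the gaps' moves and says nothing of the error of the harmonic treatment.

The gap of this pair moves by 0.2 kcal/mol, which lies within the 0.4 kcal/mol that covers eight cases of ten; the pair's order holds: the acetamido member has the lower barrier in electronic energy and in the zero-point-corrected energy.

How often such an estimate holds was counted on some computed cases of the class; for further cases it may hold less often.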